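`CC(C)(C)c1nnc(-c2c(C3CC3)[n:6](-[c:7]3ccc(Cl)c[cH:4]3)[c:10](-[c:8]3[c:3]([Cl:2])cc(Cl)c[cH:9]3)[n:1]2)s1`

The dichlorophenyl ring on C10 is what moves, turning about the C8-C10 bond that joins it to the imidazole ring, and you asked how much that turn costs. Here is the molecule: `CC(C)(C)c1nnc(-c2c(C3CC3)[n:6](-[c:7]3ccc(Cl)c[cH:4]3)[c:10](-[c:8]3[c:3]([Cl:2])cc(Cl)c[cH:9]3)[n:1]2)s1`

The motion is the passage of two joined aromatic rings through one plane. Around C8-C10, N6 bears an aryl ring, N1 is bare, C3 bears a chlorine and C9 bears a hydrogen. Going through the plane brings C3 past N1 and C9 past N6.

The forecaster, with only the drawing in hand, saw that N1 holds nothing but a lone pair, while the chlorophenyl ring on N6 stands roughly upright to the imidazole and presents C7 and the ortho carbon C4 to the moving ring. It reasoned that in the flat form the chlorine on C3 is pushed toward N1, which is no severe clash, though chlorine and lone pair repel each other electrostatically. On the other side it pictured H9 running into C7 and the face of the ring on N6, a moderate clash that keeps that ring upright while the exocyclic angles at C10 splay. It allowed that the wide angles of the imidazole ease both contacts and that conjugation gives a little energy back in the flat form. For the start it judged that the chlorine and the neighbouring ring hold the moving ring well twisted, short of perpendicular as some conjugation survives, and that offset stacking of the aryl rings adds to the barrier. Adding a penalty for chlorine against nitrogen to one for hydrogen against the aryl ring, it committed to a figure for the barrier.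

Now for the calculation. Barriers are gas-phase electronic energies above the starting form; a free energy is named as such. OrbMol v2 is a neural network potential trained on ωB97M-V/def2-TZVPD energies and forces; only one starting conformer was followed.

Your answer is a barrier of 7.0 kcal/mol in electronic energy, and the calculation also gives a free energy barrier of 8.0 kcal/mol at 298 K, low modes after Grimme. Start and end differ by 0.0 kcal/mol in electronic energy and count as level. In free energy the end lies at 0.1 kcal/mol against the start.

Now follow the ring through its passage. At the saddle point the angle between the two ring planes comes to 0°; it is about 80° at the start and about 80° at the end. The dihedral angle C3-C8-C10-N6 is 180° at the saddle point. At the saddle point Cl2···N1 is down to 2.87 Å. H9···C7 at 2.24 Å is the closest contact on its side at the saddle point. The angle C9-C8-C10 moves from 120° through 122° at the saddle point to 120°. C8-C10 keeps the value 1.48 Å from start to end. N6-C7 turns as well on the way. A second flat form, C3 beside N6, was left out.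

Last, set the forecast against these figures. The forecast of 60° for the twist at the start was about 20° too narrow. The guess for the barrier, 9.0 kcal/mol, lay 2.0 kcal/mol too high.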